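Bonds to account for in `[CH:3]#[N+:9][S-:6].COC(=O)[CH:1]=[CH2:5]>>COC(=O)[C@H:1]1[S:6][N:9]=[CH:3][CH2:5]1`: C3-C5 forms, S6-C1 forms, C3-N9 goes from a triple bond as drawn to a double bond as drawn, and C5-C1 drops to a single bond. Nothing breaks outright: two bonds form and two lose bond order.

The step drawn here, read from left to right, is a 1,3-dipolar cycloaddition of a nitrile sulfide to an alkene.

Reactant side. The nitrile sulfide `[CH:3]#[N+:9][S-:6]` is a chain of three heavy atoms, in the order C3, N9, S6. C3 carries one hydrogen and is triple-bonded to N9. N9 has the formal positive charge and S6 the formal negative charge. S6 has no substituent of its own, and the only group on this chain is the hydrogen on C3.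

The alkene `[CH2:5]=[CH:1]C(=O)OC` is methyl acrylate, with its double bond between C1 and C5. C1 carries one hydrogen and the ester group, attached through the carbonyl carbon, and the methoxy oxygen sits on that same carbonyl carbon. C5 is the methylene end, with two hydrogens and no other substituent.

Now the pairing, as drawn. C3 of the chain joins the methylene end C5, and S6 at the other end of the chain joins the ester-bearing carbon C1. Each end of the chain takes one alkene carbon, and the ester group ends up on the carbon bonded to sulfur.

Product side. The product `COC(=O)[C@@H:1]1[CH2:5][CH:3]=[N:9][S:6]1` is a five-membered ring holding one sulfur, one nitrogen and three carbons. Going round it: S6, N9, C3, C5, C1, and back to S6. C3 keeps its hydrogen and ends up double-bonded to N9 and single-bonded to C5. C5 is now a ring methylene between C3 and C1. C1 is bonded to S6 and C5, still bears its hydrogen and the ester group, and is drawn as a stereocentre with one configuration. The ester group stands outside the ring. The formal charges on N9 and S6 are gone in the drawn product, and the sulfur-nitrogen link is a plain single bond there.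

Counted from the complex of the two partners, the energies are electronic, at B3LYP-D3(BJ)/def2-SVP in the gas phase; how far a bond has come is measured by the share made of its change in Wiberg bond order from end to end of the path. The step has a barrier of 7.3 kcal/mol and a reaction energy of -39.3 kcal/mol. The saddle point has C3-C5 at 2.24 Å (bond order 0.27) and S6-C1 at 2.88 Å (bond order 0.18). The 410 steps of its class, computed alike, have a median of 27% for how far the two forming bonds have come at the saddle point, and eight of ten lie between 22% and 32%; here it is 24% on the mean: this step lies inside that span. Up to a reaction energy of -33.6 kcal/mol, their median, these steps make up the more downhill half, with saddle points at a median of 26%; the other half at 29%: in this class the bonds have come less far at the saddle points of the more downhill steps; this step is of the more downhill half. The 87 classes computed alike, cut in three by their median reaction energies: in the most downhill third (-107.9 kcal/mol to -31.5 kcal/mol) the classes' saddle points lie at a median of 27%, in the middle third at 39%, in the third at the uphill end (-9.5 kcal/mol to +39.7 kcal/mol) at 51%; this step's class, at -33.6 kcal/mol, is of the first third; for related steps textbooks know this direction, the more downhill the earlier the saddle point, as the Hammond postulate. A next step of this step's class has 5 points to allow for around the class's median: eight of ten or more of its steps keep within that; less far the more downhill that next step is. With the geometries unchanged, a better level, ωB97M-V/def2-TZVP, gives this step a reaction energy of -47.7 kcal/mol. At ωB97M-V/def2-TZVP the median reaction energy for this step's class would be about -44 kcal/mol in place of -33.6 kcal/mol.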